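`C[S@:9](=O)[O:1][CH2:7][C:3](c1cccnc1)=[CH2:5]`

Notes to self on what "the barrier" of this rearrangement means. Start with the drawing. S9 carries a methyl group and a doubly bonded oxygen, and O1 links S9 to the methylene carbon C7. C3, next to C7, bears a pyridine ring and the terminal methylene C5. The reaction as drawn: `C[S@:9](=O)[O:1][CH2:7][C:3](c1cccnc1)=[CH2:5]>>C[S@@:9](=O)([CH2:5][C:3](c1cccnc1)=[CH2:7])=[O:1]`.

The step drawn here, read from left to right, is a [2,3] rearrangement of an allyl sulfinate to an allyl sulfone.

Reading across the arrow, C5-S9 forms and C7-O1 breaks. In the same step, C5-C3 drops to a single bond, C3-C7 rises to a double bond and O1-S9 gains double-bond character. The reacting atoms O1, C7, C3, C5 and S9 make a ring of five atoms at the transition state.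

What height should that take? The forecaster reasoned that O1 should be a good leaving partner because it ends doubly bonded to sulfur. The forecaster thought the sulfur lone pair reasonably nucleophilic and the cyclic arrangement geometrically easy. The pyridine ring on C3 would neither strongly stabilise nor destabilise the transition state, since C3 should carry little charge.

And the overall energy change? The forecaster argued that a weak sulfur-oxygen single bond would be traded for a strong sulfur-oxygen double bond and a new carbon-sulfur bond. The forecaster assumed that one carbon-carbon double bond would stay conjugated with the ring. The reaction energy should then be clearly negative.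

Now for numbers: energies are given in electronic energy at ωB97M-V/def2-TZVP//B3LYP-D3(BJ)/def2-SVP in the gas phase, unless something else is named, and a barrier is counted from the reactant at its lowest located minimum. The calculation arrives at a barrier of 35.7 kcal/mol in electronic energy above the reactant at its lowest located minimum at ωB97M-V/def2-TZVP//B3LYP-D3(BJ)/def2-SVP in the gas phase. On the height of the saddle point, the blind forecast of 27.0 kcal/mol for the barrier in electronic energy above the reactant at its lowest located minimum at ωB97M-V/def2-TZVP//B3LYP-D3(BJ)/def2-SVP in the gas phase came out 8.7 kcal/mol too low.

Next, the same structures at other levels. On the geometries optimised at B3LYP-D3(BJ)/def2-SVP, the saddle point's and those of the minima on both sides, the barrier in electronic energy above the reactant at its lowest located minimum in the gas phase comes to 35.7 kcal/mol at B3LYP-D3(BJ)/def2-SVP, 41.9 kcal/mol at M06-2X/6-311+G(d,p), 37.6 kcal/mol at M06-2X/def2-TZVP, 34.9 kcal/mol at ωB97X-D/def2-TZVP and 35.7 kcal/mol at ωB97M-V/def2-TZVP. Counted as shifts, set against B3LYP-D3(BJ)/def2-SVP, M06-2X/6-311+G(d,p)//B3LYP-D3(BJ)/def2-SVP raises the barrier, counted from the reactant at its lowest located minimum, by 6.2 kcal/mol, both in electronic energy in the gas phase. Likewise, set against B3LYP-D3(BJ)/def2-SVP, M06-2X/def2-TZVP//B3LYP-D3(BJ)/def2-SVP raises the barrier, counted from the reactant at its lowest located minimum, by 1.9 kcal/mol, both in electronic energy in the gas phase. The last comparison: set against B3LYP-D3(BJ)/def2-SVP, ωB97X-D/def2-TZVP//B3LYP-D3(BJ)/def2-SVP moves the barrier, counted from the reactant at its lowest located minimum, by 0.8 kcal/mol, which counts as about the same, both in electronic energy in the gas phase.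

So where does the step lead? The geometry's own level gives a reaction energy in electronic energy between the minima at the two ends of the path at B3LYP-D3(BJ)/def2-SVP in the gas phase that comes to 3.2 kcal/mol. The path ends with a reaction energy in electronic energy between the minima at the two ends of the path at ωB97M-V/def2-TZVP//B3LYP-D3(BJ)/def2-SVP in the gas phase that comes to -11.2 kcal/mol. The calculation also has a reaction energy in electronic energy between the separate, relaxed molecules of the two sides at ωB97M-V/def2-TZVP//B3LYP-D3(BJ)/def2-SVP in the gas phase that comes to -11.6 kcal/mol. The blind forecast of -22.0 kcal/mol for the reaction energy in electronic energy between the separate, relaxed molecules of the two sides at ωB97M-V/def2-TZVP//B3LYP-D3(BJ)/def2-SVP in the gas phase came out 10.4 kcal/mol too low.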